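I write down `N[c:3]1[n:1][c:12](O)[cH:6][nH:2]1>>N[C+:3]1[N-:1][C+:12](O)[CH2:6][N-:2]1` and take its named atoms one at a time. The reactant is `N[c:3]1[n:1][c:12](O)[cH:6][nH:2]1`, one ring of five atoms. C3 is a ring carbon, and it bears the amino group. N1 is a ring nitrogen with no hydrogen on it. It is bonded to both C3 and C12. C12 is a ring carbon, and it bears the hydroxyl group. C6 is the ring carbon next to C12, and it carries one hydrogen. N2 is the other ring nitrogen. It joins C6 to C3 and closes the ring. H2 is the hydrogen on N2.

Now the product side, `N[C+:3]1[N-:1][C+:12](O)[CH2:6][N-:2]1`. The same five atoms make the ring. The former H2 is on C6 here. C6 carries two hydrogens and is a methylene carbon. N2 carries none. The drawing puts formal charges on four ring atoms: plus on C3 and C12, minus on N1 and N2. The amino group and the hydroxyl group stay where they were. I commit to the bond list. N2-H2 breaks. C6-H2 forms. N2 and C6 are direct neighbours in the ring. The hydrogen moves from one ring atom to the atom beside it. No atom leaves the molecule and no atom joins it.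

Then I write down `C[C:13](=[CH2:5])/[C:9](C)=[C:14](\N)O>>C[C:13]1=[C:9](C)[C@:14](N)(O)[CH2:5]1` and do the same for the second reaction. The reactant is `C[C:13](=[CH2:5])/[C:9](C)=[C:14](\N)O`, an open chain with two carbon-carbon double bonds. C5 is the methylene carbon at the chain end. C13 is its double-bond partner, and it bears a methyl group. C9 is bonded to C13 by a single bond, and it bears a methyl group too. C14 is the double-bond partner of C9. It bears the amino group and the hydroxyl group. The four labelled carbons form a row: C5, C13, C9, C14.

The product is `C[C:13]1=[C:9](C)[C@:14](N)(O)[CH2:5]1`. C14-C5 forms, and the two ends of the row are joined. The product has a ring of four carbons. C14-C9 drops to a single bond. C9-C13 rises to a double bond. C13-C5 drops to a single bond. I count what is left: one double bond in the ring where the chain had two. C14 has four single bonds in the product: to the amino group, to the hydroxyl group, to C9 and to C5. The drawing marks it as a stereocentre. Every hydrogen stays on the atom that held it at the start.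

Now side by side. Both molecules bear an amino group and a hydroxyl group. In the first reaction these two groups hang on different carbons, C3 and C12. In the second reaction both hang on one carbon, C14. The first reaction starts with a ring and keeps it. The second reaction starts from a chain and ends with a ring. The first reaction has nitrogen atoms among its named atoms. The second reaction has only carbons there. The first reaction breaks one bond and forms one. The second reaction forms one bond and breaks none. The first product is drawn with formal charges, the second product with none. Reading the two bond lists side by side, I note that one or more of the bonds that form or break in the first reaction end at a hydrogen atom, in the second reaction none does; both start from one molecule and end as one.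

The level is ωB97M-V/def2-TZVP on geometries from B3LYP-D3(BJ)/def2-SVP in the gas phase throughout; each barrier is counted from the minimum at the reactant end of the path. Temperature 298.15 K; zero-point and thermal terms from a frequency calculation at B3LYP-D3(BJ)/def2-SVP. The barrier of the first reaction, kind by kind, in kcal/mol: 43.4 (electronic energy), 40.4 (with zero-point energy), 40.1 (enthalpy), 40.7 (free energy, harmonic, 1 atm), 40.7 (free energy, low modes after Grimme, 1 M). The barrier of the second reaction, kind by kind, in kcal/mol: 42.7 (electronic energy), 41.1 (with zero-point energy), 41.0 (enthalpy), 41.4 (free energy, harmonic, 1 atm), 41.2 (free energy, low modes after Grimme, 1 M). Moving the standard state from 1 atm to 1 M leaves both free-energy barriers as they are: in each reaction one species goes in and one saddle point comes out. What is left of the last step once the standard state is set aside, about 0.0 in the first reaction and about -0.1 kcal/mol in the second, is the low modes' treatment after Grimme.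

For the hydrogen shift and for the ring closure, the calculation finds that zero-point energy shifts the first reaction's barrier by -3.0 and the second reaction's by -1.6 kcal/mol; 1.4 kcal/mol lies between the two steps, and the lower one is the first reaction's. I count bonds to hydrogen off the drawings. The ring reactant has two on the amino group, one on the hydroxyl group, one on C6 and one on N2. On the chain reactant I find two on C5, three on each methyl group, two on the amino group and one on the hydroxyl group. With N2-H2 the bond that breaks, the first reaction has five modes above 2,500 cm-1 in the reactant and four at the saddle point; the second has eleven and eleven; in both the first count equals the number of bonds to hydrogen atoms. Once I sort the bonds to hydrogen from the rest of each molecule, the modes above 2,500 cm-1 move the first reaction's barrier by -5.2 and the second's by -0.4 kcal/mol: the first reaction's part is the lower by 4.8 kcal/mol; all other modes together move the first's by +2.2 and the second's by -1.2 kcal/mol. A hydrogen travels in one reaction and only carbons join in the other: as in 79 of 100 pairs of this kind, the reaction with a hydrogen among the atoms whose bonds form or break has the lower zero-point step. The modes above 2,500 cm-1 are the stretches of the bonds to hydrogen; in the first reaction the one such bond that breaks has no stretch of that kind at the saddle point: it has become the motion over the barrier, which carries no zero-point energy: so the first reaction's barrier with zero-point energy falls. Next I place the hydrogen shift from ring nitrogen to ring carbon beside reactions of its own sort: among the 268 reactions from one molecule, where a hydrogen goes from nitrogen to carbon, the zero-point step has a median of -3.8 and its first and last tenth at -5.5 and -2.9 kcal/mol: the first reaction's, -3.0 kcal/mol, lies between these two tenths. Likewise for the chain that closes to a ring: among the 2,894 reactions from one molecule with no hydrogen among the atoms whose bonds form or break, whose changing bonds close a ring of four, the zero-point step has a median of -1.9 and its first and last tenth at -3.3 and -0.8 kcal/mol: the second reaction's, -1.6 kcal/mol, lies between these two tenths. Back to the two reactions as a pair, shift and closure: the two barriers lie within 1.0 kcal/mol of each other at both ends of the series, in electronic energy and in free energy (low modes after Grimme, 1 M).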